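What sits on the reacting atoms? In `COC(=O)[CH2:4][C:8](C)(C)[S@:3](C)=[O:5]`, C8 carries two methyl groups and the sulfur S3, while S3 carries a methyl group and the oxygen O5. Next door, C4 carries the ester group and two hydrogens, one of them H4. The sceptic's first demand is the change itself, drawn in full: `COC(=O)[CH2:4][C:8](C)(C)[S@:3](C)=[O:5]>>COC(=O)[CH:4]=[C:8](C)C.C[S:3][OH:5]`.

Reading the two sides, H4-O5 forms, while H4-C4 and C8-S3 break. C4-C8 rises to a double bond, and S3-O5 drops to a single bond. The step drawn here, read from left to right, is a sulfoxide syn elimination.

The saddle point and the minima on both sides were optimised at B3LYP-D3(BJ)/def2-SVP in the gas phase. Every other level here is a single point on those geometries. Two things remain open. How high is the barrier? And how far does that number differ from level to level on the same structures?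

An energy needs a convention before it means anything: unless something else is named, an energy here is an electronic energy at B3LYP-D3(BJ)/def2-SVP in the gas phase and a barrier is counted from the reactant at its lowest located minimum. At the geometry's own level, the step faces a 15.9 kcal/mol barrier above the reactant at its lowest located minimum, in electronic energy at B3LYP-D3(BJ)/def2-SVP in the gas phase.

Does that number survive a change of basis set? A single point with a second basis set brings a 19.7 kcal/mol barrier above the reactant at its lowest located minimum, in electronic energy at B3LYP-D3(BJ)/6-31G(d)//B3LYP-D3(BJ)/def2-SVP in the gas phase. What happens under a second functional? The next single point, where the basis set also differs, yields a 20.7 kcal/mol barrier above the reactant at its lowest located minimum, in electronic energy at M06-2X/6-311+G(d,p)//B3LYP-D3(BJ)/def2-SVP in the gas phase. One further level on these structures leaves a 24.4 kcal/mol barrier above the reactant at its lowest located minimum, in electronic energy at M06-2X/def2-TZVP//B3LYP-D3(BJ)/def2-SVP in the gas phase.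

The other end of the path deserves the same scrutiny. What separates the two sides of the reaction? At the geometry's own level, the step has a reaction energy of 9.1 kcal/mol between the separate, relaxed molecules of the two sides, in electronic energy at B3LYP-D3(BJ)/def2-SVP in the gas phase. The second level brings a reaction energy of 11.9 kcal/mol between the separate, relaxed molecules of the two sides, in electronic energy at B3LYP-D3(BJ)/6-31G(d)//B3LYP-D3(BJ)/def2-SVP in the gas phase. Next comes a reaction energy of 8.0 kcal/mol between the separate, relaxed molecules of the two sides, in electronic energy at M06-2X/6-311+G(d,p)//B3LYP-D3(BJ)/def2-SVP in the gas phase. The remaining level yields a reaction energy of 13.6 kcal/mol between the separate, relaxed molecules of the two sides, in electronic energy at M06-2X/def2-TZVP//B3LYP-D3(BJ)/def2-SVP in the gas phase.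

Back to the barrier, then: what separates each single-point value from the geometry's own? Set against B3LYP-D3(BJ)/def2-SVP, B3LYP-D3(BJ)/6-31G(d)//B3LYP-D3(BJ)/def2-SVP raises the barrier, counted from the reactant at its lowest located minimum, by 3.8 kcal/mol; both barriers are in electronic energy in the gas phase. For the next level, set against B3LYP-D3(BJ)/def2-SVP, M06-2X/6-311+G(d,p)//B3LYP-D3(BJ)/def2-SVP raises the barrier, counted from the reactant at its lowest located minimum, by 4.8 kcal/mol; both barriers are in electronic energy in the gas phase. For the remaining level, set against B3LYP-D3(BJ)/def2-SVP, M06-2X/def2-TZVP//B3LYP-D3(BJ)/def2-SVP raises the barrier, counted from the reactant at its lowest located minimum, by 8.5 kcal/mol; both barriers are in electronic energy in the gas phase.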